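`COC(=O)[C:8]1=[C:6](C)[CH2:3][S@:7](=O)[O:9][CH2:4]1>>COC(=O)[C:8]([C:6](C)=[CH2:3])=[CH2:4].O=[S:7]=[O:9]`

`CCC(=O)[C:8]1=[C:6](C)[CH2:3][S@:7](=O)[O:9][CH2:4]1>>CCC(=O)[C:8]([C:6](C)=[CH2:3])=[CH2:4].O=[S:7]=[O:9]`

Read from left to right, both reactions drawn here are of one class: each is a retro-hetero-Diels-Alder loss of sulfur dioxide from a sultine to a diene.

The single change between the two structures lies on C8: the methoxycarbonyl member carries a methoxycarbonyl group there, the propanoyl member a propanoyl group. Each group is joined to C8 through its carbonyl carbon, which bears a methoxy group in the methoxycarbonyl member and an ethyl group in the propanoyl member. The rest of the drawing is the same in both. The reactant is a six-membered ring running C8, C6, C3, S7, O9, C4 and back to C8, with a double bond between C6 and C8, a methyl group on C6 and a second oxygen, outside the ring, on S7. C3-S7 and C4-O9 break in the same step, and no new bond between separate atoms forms. C3-C6 and C8-C4 rise to double bonds, C6-C8 drops to a single bond, and O9-S7 rises to a double bond. The varied group stands on a carbon that keeps its neighbours and is directly bonded to C4, an atom that loses a bond. The products are a diene, with C3 and C4 as its methylene ends and the varied group on its inner carbon C8, and sulfur dioxide, which carries S7, O9 and the second oxygen.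

The two barriers have the same kind of zero: the reactant at its lowest located minimum; the geometries come from B3LYP-D3(BJ)/def2-SVP for both levels; a gap is called only where it is larger than 1.0 kcal/mol; the barriers are given in electronic energy, in the gas phase.

At B3LYP/def2-SVP the barrier is 19.5 kcal/mol for the methoxycarbonyl member and 20.9 kcal/mol for the propanoyl member: the methoxycarbonyl member has the lower barrier, by 1.4 kcal/mol.

At B3LYP-D3(BJ)/def2-SVP one finds a barrier of 18.9 kcal/mol for the methoxycarbonyl member and of 19.7 kcal/mol for the propanoyl member; at 0.8 kcal/mol apart the two are too close to call.

The methoxycarbonyl member's barrier moves by -0.6 kcal/mol from B3LYP/def2-SVP to B3LYP-D3(BJ)/def2-SVP, the propanoyl member's by -1.2 kcal/mol; the gap between the two, counted as the propanoyl member's barrier less the methoxycarbonyl member's, changes from +1.4 kcal/mol to +0.8 kcal/mol, by 0.6 kcal/mol.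

For the 306 pairs counted in this class, which 266 reactions make up, barriers move by 0.6 kcal/mol in the median, gaps by 0.2 kcal/mol, each taken without its sign; in eight of ten pairs the gap moves by 0.7 kcal/mol at most; the order that is called at B3LYP/def2-SVP, in 168 pairs, stands at B3LYP-D3(BJ)/def2-SVP in 145, is turned round in none and is too close to call in 23; this pair is one of those counted.

If a further pair of this class is in question, the gap at B3LYP/def2-SVP stands for the gap at B3LYP-D3(BJ)/def2-SVP, give or take 0.7 kcal/mol in eight cases of ten; a barrier by itself moves by 0.6 kcal/mol in the median, at least twice as far as a gap (0.2 kcal/mol); the 0.7 kcal/mol comes from the spread of the gaps' moves and says nothing of the error of either level.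

Worked on this pair: a move of 0.6 kcal/mol, within the allowance of 0.7 kcal/mol; the methoxycarbonyl member has the lower barrier at B3LYP/def2-SVP; at B3LYP-D3(BJ)/def2-SVP the two are too close to call.

How often such an estimate holds was counted on some computed cases of the class; for further cases it may hold less often.

Each member's transition state is the exo one; the endo paths are not compared here.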